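Reading the groups off the drawing of `CC(=O)[C:4]#[N+:9][N-:2]C.Fc1cc(F)cc([C:5]#[N:3])c1>>CC(=O)[c:4]1[n:9][n:2](C)[c:5](-c2cc(F)cc(F)c2)[n:3]1`, an acetyl group sits on C4 and a methyl group on N2. The first molecule is a nitrile imine: a chain of three atoms, C4, N9 and N2, with C4 triple-bonded to N9, a formal plus charge on N9 and a formal minus charge on N2. At one end of the chain, C4 has the carbonyl carbon of the acetyl group as its other neighbour; at the far end, N2 has the methyl carbon. The second molecule is an aromatic nitrile: a benzene ring carrying a cyano group and two fluorine atoms, each fluorine meta to the cyano group. Within the cyano group, C5 is triple-bonded to N3. C5 stands directly on the benzene ring, and N3 carries no group at all. The two molecules join end to end: two bonds form, C4-N3 and N2-C5, and no bond breaks outright. The product has a new five-membered ring, made of the three chain atoms and the two cyano atoms. C4-N9 and N3-C5, triple as drawn in the starting molecules, are ring bonds in the product, and the formal charges on N9 and N2 are gone. The numbers of 55 reactions of our own computing, each, as drawn, a 1,3-dipolar cycloaddition of a nitrile imine to a nitrile, stand together on a card (a summary in numbers, counted over reactions of one class) of this reaction's class; they all pair a nitrile imine with a nitrile whose cyano group stands on a saturated carbon or an aromatic ring, a cyanoformate ester, a carbamoyl cyanide, a sulfonyl cyanide, or an N,N-disubstituted cyanamide. At ωB97M-V/def2-TZVP//B3LYP-D3(BJ)/def2-SVP in the gas phase, all energies are electronic; a barrier counts from the separated molecules. On the card the middle eight tenths of the barriers run from 2.1 kcal/mol to 8.5 kcal/mol, around a median of 5.7 kcal/mol. Estimating each member by the median of all the others gives a mean absolute error of 2.3 kcal/mol, and 47% of the members come out within two kcal/mol. The other members' median gives this reaction 5.6 kcal/mol. For this reaction the calculation gives a barrier of 6.9 kcal/mol. This barrier lies inside the span in which eight of ten of the card's barriers lie. Estimate and calculation lie 1.3 kcal/mol apart, the estimate too low; on the mean the card errs by 2.3 kcal/mol, so this miss is the smaller. At the saddle point, for C4-N3 eight of ten of the card's reactions have 1.96 Å to 2.38 Å, the card estimates 2.11 Å, and the calculation gives 2.11 Å; for N2-C5 eight of ten of the card's reactions have 2.14 Å to 2.70 Å, the card estimates 2.34 Å, and the calculation gives 2.37 Å. Of the two forming bonds, estimate and calculation have the same one as the longer: N2-C5.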